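In `CC[n:4]1[n:8][c:6](-c2ccco2)[o:1][c:5]1=O>>CC[N-:4][N+:8]#[C:6]c1ccco1.O=[C:5]=[O:1]`, C6-O1 and N4-C5 have to break, and every bond of the products joins atoms already bonded in the reactant.

The step drawn here, read from left to right, is a loss of carbon dioxide from a 1,3,4-oxadiazol-2(3H)-one to a nitrile imine.

The reactant `CC[n:4]1[n:8][c:6](-c2ccco2)[o:1][c:5]1=O` is a five-membered ring running N4, N8, C6, O1, C5 and back to N4. N4 carries the ethyl group, C6 carries a furan ring through the carbon next to the furan oxygen, and C5 carries the carbonyl oxygen. N4 has three neighbours in the reactant: the ethyl carbon, N8 and C5. C6 and N8 share the double bond of the ring as drawn. In the open chain `CC[N-:4][N+:8]#[C:6]c1ccco1`, C6-N8 rises to a triple bond, and C6 has two neighbours, N8 and the furan carbon. N4 now has the ethyl carbon and N8 as its two neighbours and bears a formal negative charge, while N8 bears a formal positive charge. The second product, `O=[C:5]=[O:1]`, is built from C5, O1 and the carbonyl oxygen. In it, C5-O1 rises to a double bond, and C5 has two neighbours, both oxygen.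

The level is B3LYP-D3(BJ)/def2-SVP throughout, and the kind of energy is electronic; as its zero a barrier has the reactant at its lowest located minimum; the geometries are those optimised in the gas phase, and a solvent model enters by single-point energies on them. This step's barrier stands at 51.5 kcal/mol in the gas phase and at 46.3 kcal/mol in a conductor-like polarizable continuum model of acetonitrile: the change of medium shifts the barrier by -5.2 kcal/mol. Among the steps counted for the class, 111 in all, this change of medium moves the barrier by -4.0 kcal/mol in the median; -5.4 kcal/mol to -2.7 kcal/mol covers eight of ten steps; this step is one of the counted; it lies within that span. Where a further step of this class comes in, its barrier in the gas phase less 4.0 kcal/mol stands for the one in the conductor-like model of acetonitrile, the margin being 1.4 kcal/mol (so far does the span reach from its median); no error of a continuum model is in that margin, only the spread of the shift. For the step at hand, 51.5 kcal/mol less 4.0 kcal/mol gives 47.5 kcal/mol; computed in the conductor-like model of acetonitrile, the barrier is 46.3 kcal/mol, so that 1.2 kcal/mol lies between the two, inside the margin; the barrier in the gas phase, left as it is, lies 5.2 kcal/mol from the value computed in the conductor-like model of acetonitrile.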